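`C/[N:2]=[C:6](\C)[O:5][c:4]1ccccc1>>C[N:2]([C:6](C)=[O:5])[c:4]1ccccc1`

`C/[N:2]=[C:6](\C)[O:5][c:4]1ccc(C2CC2)cc1>>C[N:2]([C:6](C)=[O:5])[c:4]1ccc(C2CC2)cc1`

The two reactions drawn here belong to one class: read from left to right, each is a Chapman rearrangement.

The single change between the two structures is one substituent on the aryl ring: the cyclopropyl member carries a cyclopropyl group on the ring carbon para to C4, and the hydrogen member has a hydrogen atom at that position. Nothing else in the drawings differs. Each reactant is an aryl imidate. C6 bears a methyl group, is single-bonded to O5 and double-bonded to N2, and N2 bears a methyl group of its own. O5 links C6 to C4, the ring carbon that carries the oxygen. In both members the C4-N2 bond forms and the C4-O5 bond breaks, so the aryl ring ends up on N2. O5-C6 rises to a double bond, and C6-N2 drops to a single bond. The cyclopropyl group stands on none of the reacting atoms C4, O5, C6 and N2, nor on a ring carbon next to C4: two ring carbons separate it from C4 on either side of the ring. The products are tertiary amides, in which N2 carries the methyl group, the aryl ring and the acetyl carbon C6, and O5 is the carbonyl oxygen.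

The numbers compared are electronic energies at B3LYP-D3(BJ)/def2-SVP; for either member a barrier is the height above the reactant at its lowest located minimum; both media use one set of geometries, optimised in the gas phase; gaps of 1.0 kcal/mol or less are left uncalled.

The hydrogen member comes to a barrier of 40.8 kcal/mol in the gas phase, the cyclopropyl member to one of 41.7 kcal/mol; the gap, 0.9 kcal/mol, is too close to call.

In a conductor-like polarizable continuum model of acetonitrile the barrier is 38.4 kcal/mol for the hydrogen member and 39.6 kcal/mol for the cyclopropyl member, a gap of 1.2 kcal/mol with the hydrogen member as the lower.

Going from the gas phase to the conductor-like model of acetonitrile, the barrier of the hydrogen member moves by -2.4 kcal/mol, that of the cyclopropyl member by -2.1 kcal/mol; the gap, the cyclopropyl member's barrier less the hydrogen member's, goes from +0.9 kcal/mol to +1.2 kcal/mol: a move of 0.3 kcal/mol.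

Among 178 counted pairs that 132 reactions of the class form, the median size of a barrier's move is 2.1 kcal/mol, that of a gap's move 0.7 kcal/mol; 1.6 kcal/mol or less is the move of eight gaps in ten; the order that is called in the gas phase, in 99 pairs, stands in the conductor-like model of acetonitrile in 77, is turned round in none and is too close to call in 22; this pair is one of those counted.

As for a further pair of this class, the gap in the conductor-like model of acetonitrile is usually found within 1.6 kcal/mol of the gap in the gas phase; against a gap's 0.7 kcal/mol, a barrier's own median move is 2.1 kcal/mol: twice as much or more; these numbers leave aside how near the continuum model comes to the truth.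

For this pair the gap's move is 0.3 kcal/mol: within the 1.6 kcal/mol that covers eight cases of ten; in the gas phase the two are too close to call; in the conductor-like model of acetonitrile the hydrogen member has the lower barrier.

How often such an estimate holds was counted on some computed cases of the class; for further cases it may hold less often.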